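Before any number is trusted, it is worth seeing what the drawings alone settle. One partner is `c1ccc([C:1]#[N+:5][CH2-:7])cc1`. Its carbon C1 carries a phenyl ring and is drawn with a triple bond to N5, which bears a formal positive charge. N5 in turn holds the methylene carbon C7, which bears the formal negative charge. The other partner is `CC(=O)[C:6]#[CH:8]`. Here C6 carries an acetyl group and is triply bonded to C8, which has only a hydrogen. The product is `CC(=O)[C:6]1=[CH:8][CH2:7][N:5]=[C:1]1c1ccccc1`, a five-membered ring in which the phenyl group and the acetyl group sit on neighbouring carbons.

What must happen to the bonds can be read off directly. C1-C6 forms, and C7-C8 forms, so a ring closes. The bond C6-C8, drawn triple in the alkyne, is drawn double in the product, and C1-N5 likewise goes from triple to double. Nothing is split off, and every atom of both partners ends up in the one product.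

The drawings leave several things open. Do the two new bonds change together, or one after the other? Where on the path does the energy reach its top, and how high is that top? How far apart are the carbon atoms there? A sceptic asks for a number on each of these.

A number needs its conventions, and two of them have to be fixed. On the energies, barriers are counted from the complex of the two partners; unless something else is named they are given in electronic energy, in the gas phase, at B3LYP-D3(BJ)/def2-SVP. On the electronic quantities, the charges are IAO charges and the bond orders are of Wiberg's kind, in the IAO basis.

Now the path can be walked from the reactant end. The place to look is the top of the energy profile, and the things to look at are the two gaps, from the phenyl-bearing carbon to the acetyl-bearing carbon and from the methylene carbon to the terminal alkyne carbon. In the calculation, 19% into the stretch of the path in which the bonds change, the electronic energy at B3LYP-D3(BJ)/def2-SVP in the gas phase stands at 3.7 kcal/mol above the complex of the two partners; C1-C6 is 2.65 Å long (bond order 0.11), C7-C8 is 2.36 Å long (0.24).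

How high is the climb, then, and does the figure depend on the method? The geometry's own method gives a 3.7 kcal/mol barrier in electronic energy above the complex of the two partners at B3LYP-D3(BJ)/def2-SVP in the gas phase. A single-point energy on the same geometry yields a 5.4 kcal/mol barrier in electronic energy above the complex of the two partners at ωB97M-V/def2-TZVP//B3LYP-D3(BJ)/def2-SVP in the gas phase.

The next thing to know is what the product end looks like. Are both ring bonds in place there, what are their lengths, and where does the energy stand? According to the computed path, 99% into the stretch of the path in which the bonds change, the electronic energy at B3LYP-D3(BJ)/def2-SVP in the gas phase stands at 67.7 kcal/mol below the complex of the two partners; C1-C6 is 1.63 Å long (bond order 0.96), C7-C8 is 1.51 Å long (1.01).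

One question is still open, the one on sequence. Two points of a path give the state of the bonds at two places, and the order of change is a matter for the whole stretch between them. Followed over that stretch, along the path C7-C8 changes before C1-C6.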